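`O=[S@@:5]1[CH2:6][C:2](c2ccc(F)cc2)=[CH:1][CH2:9][O:3]1`

Notes to self on the sultine step. Two bonds have to break: C6-S5 and C9-O3. The drawing marks no new bond between atoms that were apart.

The step as drawn, with labels on the reacting atoms: `O=[S@@:5]1[CH2:6][C:2](c2ccc(F)cc2)=[CH:1][CH2:9][O:3]1>>O=[S:5]=[O:3].Fc1ccc([C:2](=[CH2:6])[CH:1]=[CH2:9])cc1`.

As drawn, from left to right, this step is a retro-hetero-Diels-Alder loss of sulfur dioxide from a sultine to a diene.

Reading the left side: the ring holds six atoms, in the sequence S5, C6, C2, C1, C9, O3, and closes from O3 back to S5. S5 carries one further oxygen outside the ring, and that oxygen has no label. C2 carries the fluorophenyl group, and C2 and C1 share the ring's double bond. C6 and C9 are the two methylene carbons, C6 bonded to S5 and C9 bonded to O3.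

Reading the right side: S5 has left with O3 and the unlabelled oxygen as sulfur dioxide, and the four carbons C6, C2, C1 and C9 stay as a chain with the fluorophenyl group on C2. At the transition state the reacting atoms form a ring of six atoms, endo in shape.

Before any bond talk: charges are IAO charges and bond orders are Wiberg bond orders in the IAO basis. Comparing the two sides as drawn, C6-C2 rises to a double bond, C1-C9 rises to a double bond, O3-S5 rises to a double bond, and C2-C1 drops to a single bond.

For the energies, unless something else is named, an energy here is an electronic energy at B3LYP-D3(BJ)/def2-SVP in the gas phase, and a barrier is counted from the minimum at the reactant end of the path. The atoms to watch along the path are C6, S5, C9 and O3, in the bonds C6-S5 and C9-O3. At 2% of the stretch of the path in which the bonds change the electronic energy at B3LYP-D3(BJ)/def2-SVP in the gas phase is 2.7 kcal/mol above the minimum at the reactant end of the path, with C6-S5 at 1.88 Å (bond order 0.80), C9-O3 at 1.46 Å (0.91).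

Where on this stretch does the transition state lie? The transition state comes at 51% of the stretch of the path in which the bonds change. What do C6-S5 and C9-O3 look like there? At 51% of the stretch of the path in which the bonds change the electronic energy at B3LYP-D3(BJ)/def2-SVP in the gas phase is 18.6 kcal/mol above the minimum at the reactant end of the path, with C6-S5 at 2.20 Å (bond order 0.46), C9-O3 at 2.02 Å (0.36). How far have the bond changes come by then? Judged by how far the bond changes have come at the transition state, 57% on average (under 40% early, over 60% late), the transition state is central; the per cent of the stretch says where it lies on the way, which is another measure.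

How high is the barrier? The calculation finds a barrier in electronic energy above the minimum at the reactant end of the path at B3LYP-D3(BJ)/def2-SVP in the gas phase that comes to 18.6 kcal/mol, next to a barrier in electronic energy above the minimum at the reactant end of the path at ωB97M-V/def2-TZVP//B3LYP-D3(BJ)/def2-SVP in the gas phase that comes to 22.9 kcal/mol. The path runs in one stage.

On the product side of the transition state, C6-S5 and C9-O3 are again the bonds to read. At 96% of the stretch of the path in which the bonds change the electronic energy at B3LYP-D3(BJ)/def2-SVP in the gas phase is 11.3 kcal/mol above the minimum at the reactant end of the path, with C6-S5 at 2.60 Å (bond order 0.15), C9-O3 at 2.56 Å (0.06). The point at 96% of that stretch is not the path's end: its energy stands 2.0 kcal/mol above the minimum at the product end of the path. The whole step comes with a 9.3 kcal/mol reaction energy in electronic energy between the minima at the two ends of the path at B3LYP-D3(BJ)/def2-SVP in the gas phase.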